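`Clc1ccc([CH:3]=[N+:9]=[N-:6])cc1.CC[C:1]#[CH:5]`

Two bonds to make: C3-C5 and N6-C1, in `Clc1ccc([CH:3]=[N+:9]=[N-:6])cc1.CC[C:1]#[CH:5]>>CC[C:1]1=[CH:5][C@H:3](c2ccc(Cl)cc2)[N:9]=[N:6]1`. I read the left side. C3 carries the chlorophenyl ring and a hydrogen, and it is bonded to N9. N9 is bonded to N6, the end of the chain. C1 and C5 are the alkyne carbons: C1 holds the ethyl group, C5 holds a hydrogen. Now the right side. C3 is joined to C5, and N6 is joined to C1. No drawn bond breaks outright. C3-N9 drops to a single bond. The triple bond C5-C1 stands as a double bond in the product. The drawn ring of the product has five atoms: C1, C5, C3, N9 and N6. The formal charges on N9 and N6 are gone.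

As drawn, from left to right, this step is a 1,3-dipolar cycloaddition of a diazo compound to an alkyne.

The saddle point of this step has the reacting atoms in a ring of five atoms. It and the minima on both sides were optimised at B3LYP-D3(BJ)/def2-SVP. Every other level I use is a single point on those geometries. So I have three questions. How high is the barrier at the geometry's own level? What does each other level give for this saddle point? How far does each number lie from the first?

The level is B3LYP-D3(BJ)/def2-SVP in the gas phase, the energies are given in electronic energy and a barrier is counted from the separated molecules, unless something else is named. I begin with the calculation at the geometry's own level, which gives a barrier of 13.5 kcal/mol in electronic energy above the separated molecules at B3LYP-D3(BJ)/def2-SVP in the gas phase. I keep the functional and change the basis set, and on those geometries I get a barrier of 15.6 kcal/mol in electronic energy above the separated molecules at B3LYP-D3(BJ)/def2-TZVP//B3LYP-D3(BJ)/def2-SVP in the gas phase. Then I turn to a second functional, where I find a barrier of 16.9 kcal/mol in electronic energy above the separated molecules at M06-2X/6-311+G(d,p)//B3LYP-D3(BJ)/def2-SVP in the gas phase. With its other basis set, the calculation arrives at a barrier of 19.0 kcal/mol in electronic energy above the separated molecules at M06-2X/def2-TZVP//B3LYP-D3(BJ)/def2-SVP in the gas phase. The third functional brings a barrier of 19.1 kcal/mol in electronic energy above the separated molecules at ωB97X-D/def2-TZVP//B3LYP-D3(BJ)/def2-SVP in the gas phase.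

Now the two ends of the step, in the same order of levels. I start with a reaction energy that comes to -49.3 kcal/mol in electronic energy between the separate, relaxed molecules of the two sides at B3LYP-D3(BJ)/def2-SVP in the gas phase. On those geometries the next level yields a reaction energy that comes to -44.7 kcal/mol in electronic energy between the separate, relaxed molecules of the two sides at B3LYP-D3(BJ)/def2-TZVP//B3LYP-D3(BJ)/def2-SVP in the gas phase. The second functional gives me a reaction energy that comes to -50.4 kcal/mol in electronic energy between the separate, relaxed molecules of the two sides at M06-2X/6-311+G(d,p)//B3LYP-D3(BJ)/def2-SVP in the gas phase. Its other basis set yields a reaction energy that comes to -47.6 kcal/mol in electronic energy between the separate, relaxed molecules of the two sides at M06-2X/def2-TZVP//B3LYP-D3(BJ)/def2-SVP in the gas phase. I close this list with a reaction energy that comes to -51.7 kcal/mol in electronic energy between the separate, relaxed molecules of the two sides at ωB97X-D/def2-TZVP//B3LYP-D3(BJ)/def2-SVP in the gas phase.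

That leaves the third question, and I go through the barriers once again. First, set against B3LYP-D3(BJ)/def2-SVP, B3LYP-D3(BJ)/def2-TZVP//B3LYP-D3(BJ)/def2-SVP raises the barrier, counted from the separated molecules, by 2.1 kcal/mol; both barriers are in electronic energy in the gas phase. Next, set against B3LYP-D3(BJ)/def2-SVP, M06-2X/6-311+G(d,p)//B3LYP-D3(BJ)/def2-SVP raises the barrier, counted from the separated molecules, by 3.4 kcal/mol; both barriers are in electronic energy in the gas phase. I take the other basis set of that functional: set against B3LYP-D3(BJ)/def2-SVP, M06-2X/def2-TZVP//B3LYP-D3(BJ)/def2-SVP raises the barrier, counted from the separated molecules, by 5.5 kcal/mol; both barriers are in electronic energy in the gas phase. Finally, set against B3LYP-D3(BJ)/def2-SVP, ωB97X-D/def2-TZVP//B3LYP-D3(BJ)/def2-SVP raises the barrier, counted from the separated molecules, by 5.6 kcal/mol; both barriers are in electronic energy in the gas phase.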